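In `[H]/N=C(\C)[C:1](=O)[C:2](=[O:4])[NH:8]O>>[O+:4]#[C-:2].[H]/N=C(\C)[C:1](=O)[NH:8]O`, N8-C1 forms, C2-C1 breaks and N8-C2 breaks. Its class: steps of two public data sets, computed anew, in which bonds between the same elements form, break and change their order in the same pattern. The reactant is one open-chain molecule. C1 is a ketone carbon: it bears a doubly bonded oxygen and is joined on one side to C2 and on the other to an imine carbon. That imine carbon carries a methyl group and a doubly bonded nitrogen with its hydrogen. C2 is the carbonyl carbon of a hydroxamic acid group: it bears O4 through a double bond and has single bonds to C1 and N8. N8 carries one hydrogen and one hydroxyl group in addition to its bond to C2. C2 therefore stands between the two reacting partners C1 and N8, and both of its single bonds are the ones that break. At the saddle point three of the four labelled atoms form a ring, and a bond that changes lies outside it. C2 and O4 end up as carbon monoxide, in which C2-O4 is drawn as a triple bond, with a formal negative charge on C2 and a formal positive charge on O4. The other product is a hydroxamic acid with the new N8-C1 bond: C1 now bears its oxygen, the imine carbon and N8, and N8 bears its hydrogen, its hydroxyl group and C1. Geometries from B3LYP-D3(BJ)/def2-SVP; on them electronic energies in the gas phase, barriers from the minimum at the reactant end of the path. This step's barrier is 61.3 kcal/mol at B3LYP/def2-SVP and 60.7 kcal/mol at B3LYP-D3(BJ)/def2-SVP: it moves by -0.6 kcal/mol. The 58 steps of its class computed alike show -0.6 kcal/mol in the median for that change, eight of ten between -1.3 kcal/mol and -0.1 kcal/mol: this step lies inside that span. For a next step of this class computed alike: add the class's median to the barrier at B3LYP/def2-SVP and allow for 0.7 kcal/mol: in eight of ten or more of these steps the sum lay that near the barrier at B3LYP-D3(BJ)/def2-SVP. For this step the sum is 60.7 kcal/mol and the barrier at B3LYP-D3(BJ)/def2-SVP 60.7 kcal/mol: 0.0 kcal/mol apart, within the allowance; with nothing added the two barriers lie 0.6 kcal/mol apart; this step is itself among the 58 steps counted.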